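`C=C(C)[N+:2](N)([O-:7])[CH2:1]O`

The bond to be made is C1-O7 and the bond to be broken is C1-N2, in the reaction `C=C(C)[N+:2](N)([O-:7])[CH2:1]O>>C=C(C)[N:2](N)[O:7][CH2:1]O`. This step is classed by the bonds that change in it: a carbon-oxygen bond forms and a carbon-nitrogen bond breaks; the other members are steps that start from one molecule, taken from a public data set and computed anew, that share this pattern. The class takes in which changing bonds share an atom and leaves out all else in a structure; in size the members go up to 10 non-hydrogen atoms.

The reactant is one neutral molecule with a pair of formal charges on adjacent atoms: N2 carries the plus charge and O7, bonded to N2 alone, carries the minus charge. N2 is a nitrogen with four substituents. Besides O7 it holds C1, an amino group and an isopropenyl group. C1 is a methylene carbon whose second heavy neighbour is a hydroxyl oxygen, making a hydroxymethyl group on N2. The isopropenyl group is joined to N2 through its substituted alkene carbon, which also bears a methyl group and a terminal methylene. The amino group is joined through a nitrogen-nitrogen single bond. C1 and O7 are both neighbours of N2 in the reactant, and C1 is the atom that the two changing bonds share. In the product `C=C(C)[N:2](N)[O:7][CH2:1]O`, C1-O7 is the new bond: C1 now bears O7 and the hydroxyl oxygen, O7 bears N2 and C1 with no formal charge, and N2, with three substituents, is formally neutral as well.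

Both barriers count from the minimum at the reactant end of the path, at B3LYP-D3(BJ)/def2-SVP, with geometries and harmonic frequencies of that level, as an ideal gas at 298.15 K and 1 atm; in this class one molecule passes through the saddle point. To the electronic barrier are added the changes in zero-point energy and thermal enthalpy and the entropy term, which is minus the temperature times the change in entropy. In electronic energy the barrier is 52.1 kcal/mol, in free energy 49.4 kcal/mol: this step's correction comes to -2.7 kcal/mol. A lone molecule gives up neither its translation nor much of its rotation on the way up, so the entropy term stays small: -1.0 kcal/mol. 137 steps counted for the class: a median correction of -2.3 kcal/mol, four in five between -3.4 kcal/mol and -0.6 kcal/mol; this step's correction lies inside that range. An estimate for a further step of the class: its electronic barrier with 2.3 kcal/mol taken off, give or take 1.7 kcal/mol; at least four counted steps in five bear that out. What the median correction gives here, 49.8 kcal/mol, misses the computed 49.4 kcal/mol by 0.4 kcal/mol: inside the margin.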